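The step in front of me is `FC(F)(F)[C:6]#[N+:5][S-:3].C1C[C:8](=[O:9])CCO1>>FC(F)(F)[C:6]1=[N:5][S:3][C:8]2(CCOCC2)[O:9]1`. Partner A is `FC(F)(F)[C:6]#[N+:5][S-:3]`, which bears S3, N5 and C6, and partner B is `[O:9]=[C:8]1CCOCC1`, which bears C8 and O9. I begin with the frontier orbitals. For the nitrogen-and-sulfur partner I write down the HOMO of partner A at -6.9 eV at B3LYP-D3(BJ)/def2-SVP and the LUMO of partner A at -1.7 eV at B3LYP-D3(BJ)/def2-SVP. For the ring partner I write down the HOMO of partner B at -6.8 eV at B3LYP-D3(BJ)/def2-SVP and the LUMO of partner B at -0.7 eV at B3LYP-D3(BJ)/def2-SVP. Which pairing of a filled and an empty orbital lies closer? The gap from the HOMO of partner A to the LUMO of partner B at B3LYP-D3(BJ)/def2-SVP, 6.2 eV, is larger than the gap from the HOMO of partner B to the LUMO of partner A at B3LYP-D3(BJ)/def2-SVP, 5.1 eV.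

The step drawn here, read from left to right, is a 1,3-dipolar cycloaddition of a nitrile sulfide to a carbonyl group.

Now I read the structures. Two bonds form: C6-O9 and S3-C8. C6-N5 drops to a double bond. O9-C8 drops to a single bond. C6 carries the trifluoromethyl group. N5 carries a formal positive charge, and S3 carries a formal negative one. C8 is the carbonyl carbon, bonded to two methylene groups. The product holds a new five-membered ring, and it shares one carbon with the six-membered ring of the ketone. I have four questions. Where do the new bonds stand at the saddle point? How far has each come? Which partner gives electrons? What does the climb cost?

I take the geometry now. The saddle point has lengths of 1.90 Å for C6-O9 and 2.81 Å for S3-C8 at the transition state. For scale, I set down C6-O9 at 1.35 Å at the product end of the path and S3-C8 at 1.88 Å. Next I need a measure of progress. Charges are IAO charges and bond orders are Wiberg bond orders in the IAO basis, at B3LYP-D3(BJ)/def2-SVP. The new bonds stand at a C6-O9 bond order of 0.34 at the transition state and an S3-C8 bond order of 0.24. C6-O9 has covered 31% of the way to its product bond order, and S3-C8 has covered 26% of the way to its product bond order. The two old multiple bonds stand at a C6-N5 bond order of 2.19 and an O9-C8 bond order of 1.55. The two forming bonds have made 29% of their change in bond order on average. I place the saddle point on the path: this is an early transition state. I also settle the shape of the path: the path runs in one stage, and the calculation has a synchronicity of 0.90 at the transition state.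

Which way does charge move? Partner B has given up 0.05 e of charge at the transition state, and partner A has taken up 0.05 e of charge at the transition state.

Now I turn to energies. Unless something else is named, an energy here is an electronic energy at ωB97M-V/def2-TZVP on geometries from B3LYP-D3(BJ)/def2-SVP in the gas phase, and a barrier is counted from the separated molecules. What does it cost to bend each partner into shape? The electronic distortion energy of partner B at B3LYP-D3(BJ)/def2-SVP in the gas phase, 5.5 kcal/mol, is smaller than that of partner A, 17.1 kcal/mol. Against that cost I set an electronic interaction energy of -18.7 kcal/mol between the two distorted partners at the transition state at B3LYP-D3(BJ)/def2-SVP in the gas phase. How high is the climb? The calculation gives a barrier in electronic energy above the separated molecules at ωB97M-V/def2-TZVP//B3LYP-D3(BJ)/def2-SVP in the gas phase that comes to 6.3 kcal/mol. Where does the step end? I close with a reaction energy of -47.8 kcal/mol in electronic energy between the separate, relaxed molecules of the two sides at ωB97M-V/def2-TZVP//B3LYP-D3(BJ)/def2-SVP in the gas phase.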